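The question is which bonds change in this step, and how far apart its barrier lies in two kinds of calculation, for the step itself and for a next step of its class. In `C/[N:7]=[C:3](\C)[O:5][C:8](=O)O>>C[N:7]([C:8](=O)O)[C:3](C)=[O:5]`, N7 bears a methyl group and a double bond to C3, C3 bears another methyl group and O5, and O5 links C3 to C8, which carries a carbonyl oxygen and a hydroxyl group. The class of this step gathers steps that start from one molecule, drawn from two public data sets and recomputed alike, in each of which, as here, a carbon-nitrogen bond forms, a carbon-oxygen bond breaks, a carbon-oxygen single bond becomes a double bond and a carbon-nitrogen double bond becomes a single bond. The sorting looks at the changing bonds and at which of them share an atom, at nothing beyond in the molecule; the members hold up to 9 non-hydrogen atoms. Both ends of the change lie in one molecule: N7 and O5 are both bonded to C3, so the group on C8 passes between two neighbours of the same carbon. The new bond C8-N7 forms, and C8-O5 breaks. C3-O5 rises to a double bond, and C3-N7 drops to a single bond. At the saddle point the reacting atoms C3, O5, C8 and N7 form a ring of four atoms. In the product N7 bears three carbons, namely its methyl group, C3 and C8; C3 is the carbonyl carbon of an acetyl group, with O5 as its oxygen, and C8 is the carbon of a carboxyl group on nitrogen. Both barriers are electronic energies in the gas phase, counted from the minimum at the reactant end of the path, on geometries from B3LYP-D3(BJ)/def2-SVP. -0.1 kcal/mol: by so much this step's barrier moves from B3LYP/def2-SVP, 22.0 kcal/mol, to B3LYP-D3(BJ)/def2-SVP, 21.9 kcal/mol. Eight of ten of the 50 steps of its class computed alike show a move between -1.0 kcal/mol and -0.1 kcal/mol, with a median of -0.5 kcal/mol: this step lies at the upper edge of that span. The class's median move is small, -0.5 kcal/mol, so it is the allowance that counts; the barrier at B3LYP-D3(BJ)/def2-SVP of a next step computed alike is estimated by its barrier at B3LYP/def2-SVP with the class's median added, give or take 0.5 kcal/mol: it held in eight of ten or more of these steps. This step itself: 22.0 kcal/mol at B3LYP/def2-SVP against 21.9 kcal/mol at B3LYP-D3(BJ)/def2-SVP, 0.1 kcal/mol apart; with the median added 21.5 kcal/mol, 0.4 kcal/mol apart: within the allowance; here the barrier at B3LYP/def2-SVP taken as it is lies nearer than the sum. This step is one of the 50 steps counted.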